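Start with what you can read off the drawing: `Cl[C:7]1=[CH:3]C[CH:4]=[CH:9]1.FC(F)(F)c1cccc([CH:2]=[O:6])c1>>FC(F)(F)c1cccc([C@H:2]2[C@@H:4]3C[C@@H:3]([C:7](Cl)=[CH:9]3)[O:6]2)c1`. On the left you see a five-membered ring that carries chlorine on C7. C7 is double-bonded to C3, so the chlorine stands right next to one reacting end. The other end is C4, double-bonded to C9, and a methylene group links C3 and C4. What about the second molecule? Its aldehyde group, C2 and O6, hangs on an aromatic ring, and a trifluoromethyl group stands meta to it on that ring.

Which bonds must change? Two bonds form, C4-C2 and C3-O6. C2-O6 drops to a single bond, and so do C7-C3 and C4-C9. C9-C7 rises to a double bond, and the chlorine stays on C7.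

The step drawn here, read from left to right, is a hetero-Diels-Alder reaction of a diene with a heterodienophile.

So what would you forecast from these structures alone? The forecaster reasoned that the carbonyl group would react reluctantly with a simple diene, since its strong pi bond and its orbitals would suit the diene poorly. The forecaster thought the trifluoromethyl group would pull electron density from the carbonyl group, and that this would trim the barrier somewhat. The chlorine lone pairs should feed a little density toward C3, the end that bonds to oxygen. For the overall energy, the forecaster reasoned that two pi bonds would be traded for two sigma bonds. It argued that the aldehyde would give up a strong pi bond and its conjugation with the aromatic ring, so the gain should stay below that of an all-carbon cycloaddition. The step was still expected to run downhill.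

How high is the climb, then? Unless something else is named, an energy here is an electronic energy at ωB97M-V/def2-TZVP on geometries from B3LYP-D3(BJ)/def2-SVP in the gas phase and a barrier is counted from the separated molecules. The calculation arrives at a 20.0 kcal/mol barrier at ωB97M-V/def2-TZVP//B3LYP-D3(BJ)/def2-SVP in the gas phase, in electronic energy, above the separated molecules. The blind forecast of 25.0 kcal/mol for the barrier in electronic energy above the separated molecules at ωB97M-V/def2-TZVP//B3LYP-D3(BJ)/def2-SVP in the gas phase proved 5.0 kcal/mol too high.

Now hold the geometries and vary the method. On the geometries optimised at B3LYP-D3(BJ)/def2-SVP, the saddle point's and those of the minima on both sides, the barrier in electronic energy above the separated molecules in the gas phase comes to 16.4 kcal/mol at B3LYP-D3(BJ)/def2-SVP, 16.0 kcal/mol at B3LYP-D3(BJ)/6-31G(d), 18.9 kcal/mol at M06-2X/6-311+G(d,p), 22.9 kcal/mol at ωB97X-D/def2-TZVP and 20.0 kcal/mol at ωB97M-V/def2-TZVP. What does each move amount to, set against the geometry's own level? From B3LYP-D3(BJ)/def2-SVP to B3LYP-D3(BJ)/6-31G(d)//B3LYP-D3(BJ)/def2-SVP the barrier, counted from the separated molecules, moves by 0.4 kcal/mol: the two values count as about the same; both barriers are in electronic energy in the gas phase. Next, from B3LYP-D3(BJ)/def2-SVP to M06-2X/6-311+G(d,p)//B3LYP-D3(BJ)/def2-SVP the barrier, counted from the separated molecules, rises by 2.5 kcal/mol; both barriers are in electronic energy in the gas phase. Then, from B3LYP-D3(BJ)/def2-SVP to ωB97X-D/def2-TZVP//B3LYP-D3(BJ)/def2-SVP the barrier, counted from the separated molecules, rises by 6.5 kcal/mol; both barriers are in electronic energy in the gas phase.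

And where does the step lead? The bicyclic ether ends at a reaction energy of -11.1 kcal/mol at ωB97M-V/def2-TZVP//B3LYP-D3(BJ)/def2-SVP in the gas phase, in electronic energy, between the separate, relaxed molecules of the two sides. The blind forecast of -12.0 kcal/mol for the reaction energy in electronic energy between the separate, relaxed molecules of the two sides at ωB97M-V/def2-TZVP//B3LYP-D3(BJ)/def2-SVP in the gas phase proved 0.9 kcal/mol too low, which counts as a hit. The path has a reaction energy of -4.2 kcal/mol at ωB97M-V/def2-TZVP//B3LYP-D3(BJ)/def2-SVP in the gas phase, in electronic energy, between the minima at the two ends of the path. The same path shows a reaction energy of 1.4 kcal/mol at B3LYP-D3(BJ)/def2-SVP in the gas phase, in electronic energy, between the minima at the two ends of the path.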